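On seeing the structures, the forecaster reasoned that a short tether should hold the reacting ends near one another. What does the drawing itself say? The step is `F[C:1](COC/[CH:7]=[CH:2]/[CH:8]=[CH2:6])=[CH2:4]>>F[C@:1]12COC[C@@H:7]1[CH:2]=[CH:8][CH2:6][CH2:4]2`. As drawn, from left to right, this step is an intramolecular Diels-Alder reaction. C1 carries the fluorine and is double-bonded to the methylene end C4. From C1 a chain of a methylene, an oxygen and a methylene runs to C7, and C7 opens a conjugated run of four carbons: C7, C2, C8 and C6. Two bonds form, C6-C4 and C7-C1. C8-C2 rises to a double bond. C6-C8 drops to a single bond, C2-C7 drops to a single bond, and C4-C1 drops to a single bond. The product holds a six-membered carbon ring fused to a five-membered ring that contains the oxygen. The fluorine stays on C1, a carbon of the ring fusion. The path followed here has a trans ring fusion at its saddle point.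

What would the structures alone say of the height of the climb? The forecaster reasoned that a plain hydrocarbon run of double bonds, with one fluorine on its partner, would offer little electronic activation. It expected a barrier close to that of an unactivated intramolecular closure. The forecaster thought that the trans fusion would force the tether awkwardly across the fused positions. The forecaster judged that this awkward span should weigh against the help of the tether.

What of the two new bonds? The forecaster expected them to be unequal. The forecaster argued that C1, with the fluorine and the tether on it, would be the harder end to reach, and that the bare end C4 would engage more readily. It expected C6-C4 to be the shorter, and C7-C1 to trail, since that bond would also have to bend the tether into the trans geometry. And the structure as a whole? The forecaster reasoned that both bonds would still be long beside a finished single bond, and that the conjugated run would have only partly flattened. It concluded that the transition state should sit central on the path.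

Each of these questions now needs a number. For the energies, what follows is electronic energy at ωB97M-V/def2-TZVP on geometries from B3LYP-D3(BJ)/def2-SVP in the gas phase, with each barrier counted from the minimum at the reactant end of the path, wherever nothing else is named. What gap separates the two ends of the path? The step comes with a -41.9 kcal/mol reaction energy in electronic energy between the minima at the two ends of the path at ωB97M-V/def2-TZVP//B3LYP-D3(BJ)/def2-SVP in the gas phase. Does the surrounding medium move the climb? At B3LYP-D3(BJ)/def2-SVP, in electronic energy, a conductor-like polarizable continuum model of acetonitrile in place of the gas phase moves the barrier, counted from the reactant at its lowest located minimum, by 0.7 kcal/mol: the two values count as about the same. At B3LYP-D3(BJ)/def2-SVP, in electronic energy, the SMD (solvation model based on density) continuum model of toluene in place of the gas phase moves the barrier, counted from the reactant at its lowest located minimum, by 0.5 kcal/mol: the two values count as about the same. How high is the climb itself, and how much hangs on the choice of method? The barrier in electronic energy above the minimum at the reactant end of the path in the gas phase, always with the saddle point and the minima on both sides as optimised at B3LYP-D3(BJ)/def2-SVP, comes to 19.3 kcal/mol at B3LYP-D3(BJ)/def2-SVP, 22.5 kcal/mol at M06-2X/def2-TZVP, 23.6 kcal/mol at ωB97X-D/6-311+G(d,p), 24.4 kcal/mol at ωB97X-D/def2-TZVP and 23.0 kcal/mol at ωB97M-V/def2-TZVP. The blind forecast of 31.0 kcal/mol for the barrier in electronic energy above the minimum at the reactant end of the path at ωB97M-V/def2-TZVP//B3LYP-D3(BJ)/def2-SVP in the gas phase lies 8.0 kcal/mol over the calculated value.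

Next, the geometry. How long is C6-C4 at the saddle point? The calculation has C6-C4 measuring 2.27 Å at the transition state. The forecast of 2.15 Å for C6-C4 is 0.12 Å shorter than the calculated value and counts as a hit. And the other new bond? The optimised structure has C7-C1 measuring 2.22 Å. The forecast of 2.38 Å for C7-C1 is 0.16 Å longer than the calculated value. The yardstick for both is C6-C4 measuring 1.54 Å at the product end of the path and C7-C1 measuring 1.53 Å. Which of the two is the tighter at the saddle point? C7-C1 at the transition state, 2.22 Å, is shorter than C6-C4, 2.27 Å.

What motion carries the structure across? The saddle point has a single imaginary frequency of 487i cm-1. Of the stretching of the two forming bonds in the imaginary mode, C6-C4 makes up 58%.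

Lengths alone leave open how much of each bond exists, and that takes a defined measure. Bond orders are Wiberg bond orders in the IAO basis and charges are IAO charges, at B3LYP-D3(BJ)/def2-SVP. What do the new bonds amount to? The bond order of C7-C1 at the transition state, 0.31, is smaller than that of C6-C4, 0.37. What of the old ones? The conjugated run carries a C6-C8 bond order of 1.53 at the transition state, a C2-C7 bond order of 1.48 and a C8-C2 bond order of 1.37. The alkene that bears the fluorine carries a C4-C1 bond order of 1.49.

How does the path run? The path runs in one stage, and along the path C6-C4 and C7-C1 change together. At the transition state, C6-C4 and C7-C1 are about equally far along. How far toward the product has the structure come? C6-C4 stands at 37% of its change in bond order at the transition state, and C7-C1 stands at 32% of its change in bond order. The two forming bonds have made 35% of their change in bond order on average. The blind forecast that the transition state would be central does not hold: the saddle point is early.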